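The forecaster had before it only the drawn structures, the four bonds that change, and the method and medium of the calculation to come; it had no geometry of a saddle point and no energy. The reactant is `COC(N)(N)CC(C)C` and the product is `COCC(N)(N)C(C)C`, and the labelled reaction reads `C[O:9][C:8](N)(N)[CH2:1][CH:3](C)C>>C[O:9][CH2:1][C:8](N)(N)[CH:3](C)C`. C8 carries two amino groups and the methoxy oxygen O9. C1 is a methylene group joined to C8 on one side and to C3, the central carbon of an isopropyl group, on the other. In the product the two neighbours have changed places across the link between C1 and C8. C8-O9 breaks and C1-O9 forms, while C3-C1 breaks and C8-C3 forms. The reacting atoms close a ring of four atoms at the transition state.

The forecaster reasoned that an exchange of two groups across one bond in one step would be costly, because two sigma bonds would have to be reorganised at once through a geometry of poor overlap. It reasoned that the two amino groups on C8 should stabilise positive charge there, so that stretching the bond from C8 to oxygen should cost less than in an unassisted exchange. The forecaster thought the secondary migrating carbon to be a reasonable bridging group. It reasoned that the plain methylene at C1 should make either heterolytic alternative unattractive, which should keep the barrier up. The barrier was therefore expected to lie below that of an unassisted exchange. For the geometry, the forecaster pictured the isopropyl carbon bridging both carbons almost symmetrically, so that C3-C1 should be stretched and C8-C3 should be the longer of the two. Since reactant and product should differ little in stability, the forecaster expected a central transition state.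

The optimised saddle point has a single imaginary frequency of 672i cm-1. The carbon migration comes first in this account of the geometry. The departing contact of the isopropyl carbon appears with C3-C1 measuring 1.54 Å at the reactant end of the path and then with C3-C1 measuring 2.14 Å at the transition state. For this distance, the forecast of 2.05 Å for C3-C1 came out 0.09 Å too short, which counts as a hit. On the other side of the bridge the calculation finds C8-C3 measuring 2.30 Å, against C8-C3 measuring 1.56 Å at the product end of the path. The blind forecast of 2.20 Å for C8-C3 at the transition state came out 0.10 Å too short, which counts as a hit. The oxygen side of the ring shows C8-O9 measuring 2.47 Å and C1-O9 measuring 1.93 Å.

How far has each bond come at this point? Throughout, by bond order is meant the Wiberg bond order in the IAO basis, by charge the IAO charge, at B3LYP-D3(BJ)/def2-SVP. For the two breaking bonds, C8-O9 stands at 96% of its change in bond order at the transition state, and C3-C1 stands at 61% of its change in bond order. For the two forming bonds, C1-O9 stands at 37% of its change in bond order, and C8-C3 stands at 23% of its change in bond order. Over the whole ring, on average the four forming and breaking bonds stand at 54% of their change in bond order. As to where the saddle point lies on the path, the blind forecast that the transition state would be central holds: the transition state is central. The motion across it is described by the imaginary mode, in which C1-O9 makes up 47% of the stretching of the four forming and breaking bonds in the imaginary mode and C3-C1 makes up 46% of the stretching of the four forming and breaking bonds in the imaginary mode. The oxygen atom appears as O9 with a charge of -0.44 e at the reactant end of the path and as O9 with a charge of -0.64 e at the transition state.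

The energies remain. By convention, barriers are counted from the minimum at the reactant end of the path; unless something else is named they are given in electronic energy, in the gas phase, at ωB97M-V/def2-TZVP//B3LYP-D3(BJ)/def2-SVP. The two minima are separated by a reaction energy of 4.2 kcal/mol in electronic energy between the minima at the two ends of the path at ωB97M-V/def2-TZVP//B3LYP-D3(BJ)/def2-SVP in the gas phase. The climb to the four-membered saddle point comes out as a 90.1 kcal/mol barrier in electronic energy above the minimum at the reactant end of the path at ωB97M-V/def2-TZVP//B3LYP-D3(BJ)/def2-SVP in the gas phase. On the height of this step, the blind forecast of 52.0 kcal/mol for the barrier in electronic energy above the minimum at the reactant end of the path at ωB97M-V/def2-TZVP//B3LYP-D3(BJ)/def2-SVP in the gas phase came out 38.1 kcal/mol too low.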